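You asked what this nickel alkyl does next, and the answer begins with the groups next to the metal: `[Ni:2]([CH2:4][CH2:1]c1cccc(c1NNC(c1ccc2c(c1)cccc2)=O)Br)([Cl:3])<-[C:5]1N(c2c(C)cc(cc2C)C)C=CN1c1c(C)cc(C)cc1C>>[NiH:2]<-1([Cl:3])(<-[C:5]2N(C=CN2c2c(cc(cc2C)C)C)c2c(C)cc(cc2C)C)<-[CH:1](=[CH2:4]1)c1c(NNC(c2cc3c(cccc3)cc2)=O)c(ccc1)Br`. The ligands on Ni2 at the start include a dimesityl imidazolylidene carbene and chloride. Ni2 also holds the alkyl chain through C4, and C4-C1 leads to an aryl ring carrying a bromide and a hydrazide arm that ends in a naphthyl carbonyl. What happens here is the loss of a beta hydrogen from a nickel alkyl to the metal. By the drawing, Ni2-H1 forms, and C1-H1 breaks; C1 joins Ni2 as part of the bound alkene. The neural network potential OrbMol v2 provided both energies and geometries. The drawing leaves it out, but at the start H1 and C1 are already held by Ni2, an agostic contact.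

The forecaster had the drawing, the kind of step, the method and a note on the starting form, but no number. The forecaster read the start as a strongly agostic nickel alkyl, with H1 on the metal and C1 nearby, and reckoned that most of the reorganisation had been paid for. It judged that only a stretch of C1-H1, a pull of H1 onto Ni2 and a slide of C1 toward the metal remained, and that a compact first-row nickel centre, left electron-hungry by weak donation from chloride, could manage this over a very small barrier. With C4 across from the strong carbene donor, Ni2-C4 seemed weakened and ready to turn into a side-on olefin hold, while the new hydride landed comfortably across from the weak chloride. It reasoned that the aryl group on C1 would stabilise the growing olefin through conjugation, although the bromide and the hydrazide arm on its ring twisted it, limited that gain and crowded the mesityl walls of the carbene. Breaking an already weakened carbon-hydrogen bond and gaining a nickel-hydride and a side-on olefin seemed to balance, leaving the step slightly uphill, as agostic nickel alkyls usually sit near their olefin hydrides. At the transition state the forecaster placed Ni2-H1 near its final hydride length, with the hydrogen moving on a metal-rich path.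

Now hold those reasons against the calculation, lengths first. Ni2-H1 is 1.60 Å in the starting form, 1.44 Å at the top of the barrier and 1.45 Å in the final form. The guess for Ni2-H1 at the saddle, 1.48 Å, was 0.04 Å too long. In the starting form C1-H1 is 1.24 Å. No length is given for C1-H1 at the saddle, where the method is less certain. Ni2-C1 is 2.11 Å in the starting form. Ni2-C4 passes from 1.89 Å in the starting form to 2.00 Å at the top of the barrier. C4-C1 stands at 1.40 Å at the top of the barrier, against 1.47 Å in the starting form and 1.36 Å in the final form. Ni2-C5 goes from 1.96 Å in the starting form to 1.91 Å at the top of the barrier and to 1.87 Å in the final form. Ni2-Cl3 is 2.19 Å in the starting form, 2.24 Å at the top of the barrier and 2.27 Å in the final form.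

OrbMol v2 imitates ωB97M-V/def2-TZVPD, and a small network taught at that level on like steps corrected the electronic energies. The complex was taken as a singlet throughout. The zero is the first minimum, in gas-phase electronic energy, save where noted. The step has a barrier that comes to 2.0 kcal/mol in electronic energy. One starting conformer stands behind the barrier. For the barrier in electronic energy the guess came to 5.0 kcal/mol, 3.0 kcal/mol too high. Alongside it stands 2.2 kcal/mol as the free energy of activation at 298 K and one atmosphere (low modes treated after Grimme). Thermal terms come from the uncorrected potential. Zero-point energy is missing from the electronic energies, and a hydrogen moves in this step. The second minimum sits 1.1 kcal/mol below the first in electronic energy. On end minus start in electronic energy the forecaster named 1.0 kcal/mol, which is 2.1 kcal/mol too high. In free energy at 298 K, the end minus the start is 0.0 kcal/mol. Cautions go with this answer. One barrier of the step, forward or back, lies near the method's error. At the start C4 stands across Ni2 from C5, at the end the former H1 from Cl3, and no rearranged form was examined.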